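Which bonds change in the step `C[Si](C)(C)O[C:8](=[CH2:3])[CH2:9][Se@:5](C)=[O:7]>>C[Si](C)(C)O[C:8]([CH2:3][O:7][Se:5]C)=[CH2:9]`, how high is its barrier, and where does that barrier stand among steps of its class?

C3-O7 has to be made and C9-Se5 has to be broken. As drawn, from left to right, this step is a [2,3]-sigmatropic rearrangement of an allylic sulfoxide or selenoxide (the Mislow-Evans type).

The reactant is a methyl selenoxide on an allyl chain. Se5 bears a methyl group, the doubly bonded oxygen O7 and the methylene carbon C9, and it carries a stereo mark in the drawing. C9 is joined to C8. C8 bears the terminal methylene carbon C3 through a double bond, and it also bears a silyloxy oxygen whose silicon holds three methyl groups. That oxygen and its silicon stand outside the list of changing bonds. O7 and C3 have no bond between them in the reactant; they are the two ends of the chain O7, Se5, C9, C8, C3. At the saddle point these five reacting atoms form a ring.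

One bond forms and one breaks, and three further bonds change their order. C8-C9 rises to a double bond. C3-C8 drops to a single bond. Se5-O7 drops to a single bond.

New in the product is the carbon-oxygen bond C3-O7: C3 is now a methylene carbon between C8 and O7, and O7 bridges C3 and Se5. C9 is now the terminal methylene carbon, doubly bonded to C8, which keeps its silyloxy group. Se5 bears the methyl group and O7 alone, and its stereo mark is gone.

On geometries from B3LYP-D3(BJ)/def2-SVP throughout: electronic energies in the gas phase, with barriers from the reactant at its lowest located minimum.

At M06-2X/def2-TZVP this step's barrier is 22.9 kcal/mol, at ωB97M-V/def2-TZVP 23.0 kcal/mol: a move by +0.1 kcal/mol.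

The class's own record, 63 steps computed alike: a median move of +0.4 kcal/mol, eight of ten from -0.3 kcal/mol to +1.0 kcal/mol: this step lies inside that span.

The class's median move, +0.4 kcal/mol, is small: what counts on a next step of this class computed alike is the allowance: the barrier at M06-2X/def2-TZVP with the median added came within 0.7 kcal/mol of the barrier at ωB97M-V/def2-TZVP in eight of ten or more of these steps.

For this step too the sum came within the allowance: 23.3 kcal/mol, 0.3 kcal/mol from its barrier at ωB97M-V/def2-TZVP; with nothing added the two barriers lie 0.1 kcal/mol apart; this step is itself among the 63 steps counted.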